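Problem as set: take `C/[CH:2]=[C:9](\C)N.C[CH2:3][O:6]N>>C[CH:2]([O:6]N)[C:9](C)(N)[CH2:3]C`, in which an alkene with an amino group on C9 and an O-ethyl hydroxylamine give one product molecule. How high is the barrier, and how long are C3-C9, O6-C2 and C3-O6 at the transition state?

The saddle point and the energies are the RGD1 data set's: electronic energies at B3LYP-D3/TZVP in the gas phase, each side as the set optimised it, each molecule on its own. The set assigned the saddle point to this reaction with a trained classifier and reports no path followed from it at a DFT level. Bond orders (Wiberg, IAO basis) and IAO charges are ours, at B3LYP-D3(BJ)/def2-SVP on the set's geometries.

Solution. Read the structures to begin with. In the reactants C3 is the methylene carbon of the ethyl group and is bonded to O6, which carries an amino group. C2 and C9 share the double bond of the other reactant; C9 also bears a methyl and an amino group. In the product C3 sits on C9 and O6 sits on C2. So C3-C9 forms, O6-C2 forms, C3-O6 breaks, and C9-C2 drops to a single bond. The reacting atoms make a ring of four atoms at the transition state.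

What would one estimate from that alone? The forecaster reasoned that adding a sigma bond to a pi bond through four centres is electronically unfavourable. It reasoned that the carbon-oxygen bond would have to be largely given up before the new bonds pay anything back. The forecaster judged the orientation mismatched, so the amino group should offer little help. It thought that the aminooxy oxygen would be a slightly better leaving group than a plain alkoxide. For the geometry, the forecaster pictured C3 as a flattened ethyl cation handed from O6 to C9, so the new carbon-carbon contact should be long. The oxygen was expected to carry negative charge and to stay well away from C2.

Now the computed energies. The climb comes out as a barrier above the separate reactants that comes to 68.9 kcal/mol. On that height: the blind forecast of 92.0 kcal/mol for the barrier was 23.1 kcal/mol too high. The balance between the two sides is a reaction energy that comes to -16.8 kcal/mol. For the way back the calculation has a reverse barrier above the product that comes to 85.7 kcal/mol.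

Geometry next. The optimised saddle point shows lengths of 2.52 Å for C3-C9 and 1.87 Å for O6-C2 and 2.16 Å for C3-O6 at the transition state. The forecast of 2.25 Å for C3-C9 was 0.27 Å too short. For the oxygen side of the ring, the forecast of 2.10 Å for O6-C2 was 0.23 Å too long. As to how far the bonds have changed, the three forming and breaking bonds have made 49% of their change in bond order on average, and this is a central transition state.

Answer: a barrier of 68.9 kcal/mol above the separate reactants at B3LYP-D3/TZVP; C3-C9 at 2.52 Å and O6-C2 at 1.87 Å and C3-O6 at 2.16 Å at the transition state. A second calculation, at the more reliable ωB97M-V/def2-TZVP//B3LYP-D3(BJ)/def2-SVP and with each molecule at its lowest located minimum, gives this step a forward barrier of 81.1 kcal/mol.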